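Start with two dienes, the methoxy member `COC1=CC=CC1` and the methoxycarbonyl member `COC(=O)C1=CC=CC1`. Each meets the same aldehyde, `O=CCF`. With labels on the reacting atoms, the reaction of the methoxy member is `CO[C:3]1=[CH:2][CH:1]=[CH:5]C1.FC[CH:9]=[O:4]>>CO[C@:3]12C[C@H:5]([CH:1]=[CH:2]1)[C@@H:9](CF)[O:4]2`. In the diene, C2-C3 and C5-C1 are drawn as double bonds and C1-C2 as a single bond, and a methylene group closes the five-membered ring between C5 and C3. The aldehyde brings C9 and O4, joined by a double bond, with a fluoromethyl group on C9. Two bonds form: C5-C9 is a new bond between one end of the diene and the aldehyde carbon, and C3-O4 is a new bond between the other end of the diene and the aldehyde oxygen. C2-C3 drops to a single bond, C5-C1 drops to a single bond, C9-O4 drops to a single bond, and C1-C2 rises to a double bond. The product of the methoxy member is `CO[C@@:3]12[CH:2]=[CH:1][C@@H:5](C1)[C@@H:9](CF)[O:4]2`. In this bicycle C3 and C5 are the bridgehead atoms, and three bridges link them: the methylene group, the pair C2 and C1, and the pair O4 and C9. At the transition state of each member, the reacting atoms form a ring of six atoms: C3, C2, C1, C5, C9 and O4.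

The other two members are the ethyl member `CC[C:3]1=[CH:2][CH:1]=[CH:5]C1` and the methyl member `C[C:3]1=[CH:2][CH:1]=[CH:5]C1`. The four differ in one place, the group on C3, and that group stands directly on a reacting atom: C3 is the carbon that takes up O4. C5, the carbon that takes up C9, bears hydrogen in all four, and the aldehyde stays the same. The ring at the transition state has the same size throughout, and the same atoms take up the same bonds. The members can therefore be grouped only by the group on C3. The methoxy member has an oxygen atom attached to C3, and the other three have a carbon atom there. Among those three, the methyl and ethyl groups hold carbon and hydrogen alone. The methoxycarbonyl group has a carbon attached to C3 that carries a double bond to one oxygen and a single bond to another.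

What is open can be put as questions. How high is the barrier for each group on C3? Does the reaction energy change along with it? How far have the two new bonds come at the transition state, which of them has come further, and how evenly do they change? What charges do the reacting atoms carry there?

Barriers come next. For the energies below, unless something else is named, barriers are counted from the separated molecules and given in electronic energy, in the gas phase, at ωB97M-V/def2-TZVP//B3LYP-D3(BJ)/def2-SVP. The members are compared by their exo transition states, and the endo ones are left out. The calculation ranks the four members in rising order of the barrier in electronic energy above the separated molecules at ωB97M-V/def2-TZVP//B3LYP-D3(BJ)/def2-SVP in the gas phase: the methoxy member, 11.5 kcal/mol; the methyl member, 14.7 kcal/mol, and the ethyl member, 15.0 kcal/mol, about the same; the methoxycarbonyl member, 20.6 kcal/mol. The four barriers span a range of 9.1 kcal/mol between the lowest and the highest value of the barrier in electronic energy above the separated molecules at ωB97M-V/def2-TZVP//B3LYP-D3(BJ)/def2-SVP in the gas phase in the series.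

The reaction energy is the next quantity to set beside these barriers. Across the whole reaction the calculation finds, in rising order of the reaction energy in electronic energy between the separate, relaxed molecules of the two sides at ωB97M-V/def2-TZVP//B3LYP-D3(BJ)/def2-SVP in the gas phase: the ethyl member, -17.0 kcal/mol, and the methoxy member, -16.8 kcal/mol, and the methyl member, -16.5 kcal/mol, about the same; the methoxycarbonyl member, -9.3 kcal/mol.

The transition state itself is the next thing to read. As for the terms used from here on, by bond order is meant the Wiberg bond order in the IAO basis, by charge the IAO charge, at B3LYP-D3(BJ)/def2-SVP. How far have the two new bonds come? In the methoxy and methoxycarbonyl structures, the two forming bonds have made 39% of their change in bond order on average at the transition state of the methoxy member, and the two forming bonds have made 46% of their change in bond order on average at the transition state of the methoxycarbonyl member. For the remaining pair, the two forming bonds have made 42% of their change in bond order on average at the transition state of the methyl member, and the two forming bonds have made 42% of their change in bond order on average at the transition state of the ethyl member. Placed on the path, the transition state of the methoxy member is early, and the transition state of the methoxycarbonyl member is central. The transition state of the methyl member is central, and the transition state of the ethyl member is central.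

Which of the two new bonds has come further? C5-C9 is further along than C3-O4 at the transition state of the methoxy member, and C5-C9 is further along than C3-O4 at the transition state of the methoxycarbonyl member. C5-C9 is further along than C3-O4 at the transition state of the ethyl member, and at the transition state of the methyl member, C5-C9 is further along than C3-O4. How evenly do the two bonds change? The optimised structures supply the measure: in rising order of the synchronicity at the transition state: the methoxy member, 0.59; the methyl member, 0.71, and the ethyl member, 0.72, and the methoxycarbonyl member, 0.73, about the same.

What is the length of the carbon-carbon contact at this point? The optimised geometries have a C5-C9 distance of 1.92 Å at the transition state of the methoxy member and a C5-C9 distance of 1.90 Å at the transition state of the methoxycarbonyl member. The remaining two have a C5-C9 distance of 1.93 Å at the transition state of the methyl member and a C5-C9 distance of 1.94 Å at the transition state of the ethyl member.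

What charges do the two carbon atoms of that contact carry? The methoxy structure has C5 with a charge of -0.16 e at the transition state of the methoxy member and C9 with a charge of 0.15 e. The methoxycarbonyl structure has C5 with a charge of -0.13 e at the transition state of the methoxycarbonyl member and C9 with a charge of 0.14 e. The methyl structure has C5 with a charge of -0.14 e at the transition state of the methyl member and C9 with a charge of 0.14 e. The ethyl structure has C5 with a charge of -0.14 e at the transition state of the ethyl member and C9 with a charge of 0.14 e.

Now the two atoms of the other new bond, beginning with C3, the carbon that bears the varied group. The computed values come in rising order of the charge on C3 at the transition state: the methoxycarbonyl member, 0.09 e; the ethyl member, 0.16 e, and the methyl member, 0.16 e, about the same; the methoxy member, 0.32 e. Does the charge on C3 go along with the barrier here?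

Among the four members, in every pair that differs in both, the lower barrier in electronic energy above the separated molecules at ωB97M-V/def2-TZVP//B3LYP-D3(BJ)/def2-SVP in the gas phase goes with the more positive charge on C3 at the transition state.

And the charge on O4 at the transition state? Here the members stand in rising order of the charge on O4 at the transition state: the methoxy member, -0.55 e; the ethyl member, -0.51 e, and the methyl member, -0.51 e, about the same; the methoxycarbonyl member, -0.48 e. Does the charge on O4 go along with the barrier here?

Among the four members, in every pair that differs in both, the lower barrier in electronic energy above the separated molecules at ωB97M-V/def2-TZVP//B3LYP-D3(BJ)/def2-SVP in the gas phase goes with the more negative charge on O4 at the transition state.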